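Start at the reactant end of the path, where no bond has moved yet and every atom stands as drawn on the left of this scheme: `N#CC[N+:4](=[CH2:7])[CH-:3][C:2]1=[C:6]([CH3:9])CCCC1>>N#CC[N:4]([CH3:7])/[CH:3]=[C:2]1/CCCC[C:6]1=[CH2:9]`. I read the left side as I read any scheme, atom by atom. N4 holds three carbons: the cyanomethyl group, the methylene carbon C7 on a double bond, and C3. N4 is drawn positive and C3 negative. C3 carries one hydrogen and is joined to C2. The molecule has one six-membered carbon ring. C2 and C6 are neighbours in that ring, joined by a double bond, and C6 bears the methyl carbon C9, which holds H9.

As drawn, from left to right, this step is a [1,6] shift of hydrogen from a methyl group, cis to the dipole on the far carbon of the vinyl group, to the methylene end of a vinyl azomethine ylide, giving an N-methyl-1-aminodiene.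

Now the right side. The former H9 stands on C7, which has become a methyl group on N4. C3 is joined to C2 by a double bond, C6 to C9 by another, and neither N4 nor C3 is drawn with a sign. H9-C7 forms and H9-C9 breaks. C9-C6 rises to a double bond, and C2-C3 rises to a double bond. C6-C2 drops to a single bond, and N4-C7 drops to a single bond. Counting from C9 through C6, C2, C3 and N4 to C7 gives a chain of six atoms, with H9 starting at one end of it and finishing at the other. The cyano group and the four ring methylene carbons stand alike on both sides.

Unless something else is named, barriers are counted from the minimum at the reactant end of the path and given in electronic energy, in the gas phase, at B3LYP-D3(BJ)/def2-SVP. By bond order is meant the Wiberg bond order in the IAO basis. Along the path the bonds change in one stage.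

Where does the transition state lie? The transition state comes at 46% of the stretch of the path in which the bonds change. How high does the step climb to reach it? The calculation gives a barrier that comes to 4.4 kcal/mol in electronic energy above the minimum at the reactant end of the path at B3LYP-D3(BJ)/def2-SVP in the gas phase, and beside it stands a barrier that comes to 7.7 kcal/mol in electronic energy above the minimum at the reactant end of the path at ωB97M-V/def2-TZVP//B3LYP-D3(BJ)/def2-SVP in the gas phase. How far have H9-C7 and H9-C9 changed at the transition state? At the transition state the two forming and breaking bonds stand, on average, at 37% of their change in bond order; under 40% counts as early and over 60% as late, so it is early; the per cent of the stretch measures something else, the place on the way.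

What do H9-C7 and H9-C9 show at the next point on the path? At 49% of the stretch of the path in which the bonds change, the electronic energy at B3LYP-D3(BJ)/def2-SVP in the gas phase is 4.2 kcal/mol above the minimum at the reactant end of the path, with H9-C7 at 1.46 Å (bond order 0.42), H9-C9 at 1.32 Å (0.52). And where do the same two bonds stand toward the end of the stretch in which they change? At 96% of that stretch the energy is -13.8 kcal/mol, with H9-C7 at 1.11 Å (bond order 0.88), H9-C9 at 1.94 Å (0.06). At 96% of that stretch the path is not yet at its end: the energy there lies 6.5 kcal/mol above the minimum at the product end of the path. In the calculation the step has a -20.3 kcal/mol reaction energy in electronic energy between the minima at the two ends of the path at B3LYP-D3(BJ)/def2-SVP in the gas phase.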